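Two amino groups sit on neighbouring reacting carbons in `C/C=[C:4](/N)[C:7](=[CH2:2])[NH2:8]>>C/C=[C:4](/N)[CH2:2][C-:7]=[NH2+:8]`: N8 stands on C7, and an unlabelled amino group stands on C4. The bonds that change in this step: a carbon-carbon bond forms, a carbon-carbon bond breaks, a carbon-nitrogen single bond becomes a double bond and a carbon-carbon double bond becomes a single bond; the members of its class, steps that start from one molecule, drawn from a public data set and recomputed here, share this pattern. The sorting looks at the changing bonds and at which of them share an atom, at nothing beyond in the molecule; the members hold up to 10 non-hydrogen atoms. The diene `[CH2:2]=[C:7]([NH2:8])/[C:4](N)=C\C` is an open chain of five carbons with two double bonds, and it carries no formal charge. One double bond joins C2 to C7, and C2 is a methylene end with two hydrogens. The other double bond joins C4 to an unlabelled carbon that bears a methyl group and one hydrogen. C7 bears no hydrogen: its three neighbours are C2, C4 and N8, and N8 bears two hydrogens. The central bond of the diene is C4-C7, and this is the bond that breaks. The alkenyl unit built on C4 changes its point of attachment from C7 to the methylene end, as C4-C2 forms in the same step. C7-C2 drops to a single bond, and C7-N8 rises to a double bond. At the saddle point C2, C4 and C7 form a three-membered ring, and N8 lies outside it. In the product `C/C=[C:4](/N)[CH2:2][C-:7]=[NH2+:8]`, C2 is a methylene link between C4 and C7; C7 now has two neighbours, C2 and N8, and bears a formal negative charge, while N8 bears a formal positive charge. One level throughout, B3LYP-D3(BJ)/def2-SVP, geometries and harmonic frequencies included; 298.15 K, an ideal gas at 1 atm; in this class one molecule passes through the saddle point; each barrier is taken from the minimum at the reactant end of the path. The Gibbs free energy of activation is the electronic barrier plus the changes in zero-point energy and thermal enthalpy, plus the entropy term, which is minus the temperature times the change in entropy. This step's barrier is 68.7 kcal/mol in electronic energy and 67.0 kcal/mol in free energy: a correction of -1.7 kcal/mol. 110 steps of the class are counted: their median correction is -1.6 kcal/mol, and four of five run from -2.5 kcal/mol to -0.8 kcal/mol; this step's correction lies inside that range. To estimate a further step of this class, take 1.6 kcal/mol off its electronic barrier and expect to be within 0.9 kcal/mol, as for at least four in five counted steps. The rule's answer for this step is 67.1 kcal/mol, the calculated barrier 67.0 kcal/mol; they part by 0.1 kcal/mol: inside the margin.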